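Which groups sit on or next to the reacting atoms in `Br[C:7]#[N+:8][O-:6].CC(=O)C1=CC(=O)[CH:1]=[CH:2]C1=O>>CC(=O)C1=CC(=O)[C@@H:1]2[C:7](Br)=[N:8][O:6][C@@H:2]2C1=O`? In the nitrile oxide `[O-:6][N+:8]#[C:7]Br`, C7 carries a bromine atom and a triple bond to N8, and N8 carries O6. N8 bears the formal positive charge and O6 the formal negative one. The chain C7, N8, O6 has three atoms, and its two ends are C7 and O6.

What does the other partner offer? `CC(=O)C1=CC(=O)[CH:1]=[CH:2]C1=O` is a ring of six carbons with two ring carbonyl groups and two carbon-carbon double bonds. C1 and C2, each with one hydrogen, share one of these double bonds, and a carbonyl carbon stands on each side of the pair. The other double bond has the acetyl group on one of its carbons, and that carbon is bonded to the carbonyl carbon beside C2. The two ends of the C1-C2 double bond are therefore different positions.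

Which bonds change? The ends of the chain join the ends of the double bond: C7 bonds to C1, and O6 bonds to C2, the carbon on the acetyl side. Two bonds form, C7-C1 and O6-C2, in the same step. C7-N8 drops to a double bond, and C1-C2 drops to a single bond.

What stands at the end? In `CC(=O)C1=CC(=O)[C@@H:1]2[C:7](Br)=[N:8][O:6][C@@H:2]2C1=O` a new ring runs through C1, C7, N8, O6 and C2, and it shares C1-C2 with the carbon ring. C7 keeps its bromine, and the structure carries no formal charges. The acetyl group, both ring carbonyl groups and the other double bond stand as they did in the reactant.

What lies between? At the saddle point the reacting atoms form a ring of five atoms. How high is the barrier to reach it?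

No structure was relaxed in a solvent: each number there rests on single points at the gas-phase geometries and is set against the gas phase; energies are electronic, at B3LYP-D3(BJ)/def2-SVP, the barrier counted from the complex of the two partners; 0.5 kcal/mol or less counts as about the same. The calculation gives this step a barrier of 11.2 kcal/mol in the gas phase.

In the conductor-like model acetonitrile raises the barrier by 0.1 kcal/mol and toluene leaves it unchanged to the tenth of a kcal/mol: both count as about the same as in the gas phase. In SMD acetonitrile lowers the barrier by 0.4 kcal/mol and toluene lowers it by 0.1 kcal/mol: both count as about the same as in the gas phase. For each solvent the two continuum models, the conductor-like one and SMD, give barriers within 0.5 kcal/mol of each other.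

The charges are IAO charges. The labelled atoms are C7, which bears the bromine, N8 and O6 of the nitrile oxide, and C1 and C2 of the ring double bond; at them C7-C1 and O6-C2 form, C7-N8 drops to a double bond and C1-C2 drops to a single bond. At the transition state the labelled atoms bear 0.23 e less charge, signs aside, than at the reactant end of the path. Take 100 steps computed alike whose labelled atoms bear over 0.10 e less charge, signs aside, at the transition state: acetonitrile in the conductor-like model lowers the barrier in 31 of them, leaves it about the same in 36 and raises it in 33; this step is among the 36 with about the same barrier; in SMD acetonitrile leaves this step's barrier about the same.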